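What does one have to know about this molecule, and in what order? Start at the reactant end, where every bond still stands as drawn. The reactant is `O=[N+]([O-])[C:1](=[CH2:9])/[CH:7]=[CH:6]\[CH3:3]`. C1 carries the nitro group and is doubly bonded to the methylene carbon C9. C1 is also joined to C7, C7 is doubly bonded to C6, and C6 bears the methyl carbon C3, one of whose hydrogens is H3. The product is `O=[N+]([O-])/[C:1]([CH3:9])=[CH:7]/[CH:6]=[CH2:3]`. There the former H3 sits on C9, which has become a methyl group, and C3 has become a terminal methylene.

Reading the two drawings against each other gives the list of changes. H3-C3 breaks. H3-C9 forms. C3-C6 rises to a double bond, and so does C7-C1. C6-C7 drops to a single bond, and C1-C9 drops to a single bond as well. One hydrogen moves from one end of a chain of five carbons to the other end, and the double bonds shift along with it.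

The drawings say nothing beyond that. How high does the energy go while H3 crosses? Where on the way does the transition state lie? Do the bonds change in one stage or in several? And how do the two bonds to H3 stand against each other at the top?

Two conventions have to be fixed, or the figures mean nothing. On the energies: what follows is electronic energy at B3LYP-D3(BJ)/def2-SVP in the gas phase wherever nothing else is named, with each barrier counted from the minimum at the reactant end of the path. On the electronic measures: the charges are IAO charges and the bond orders are of Wiberg's kind, in the IAO basis.

Now the walk along the path. The thing to look at on the reactant side is the hydrogen itself, its distance to the carbon it leaves and to the carbon it goes to. The calculation finds that at 27% of the stretch of the path in which the bonds change the electronic energy at B3LYP-D3(BJ)/def2-SVP in the gas phase is 22.1 kcal/mol above the minimum at the reactant end of the path, with H3-C9 at 1.77 Å (bond order 0.13), H3-C3 at 1.15 Å (0.81).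

Next, the position of the top. In the computed path, the transition state lies at 49% of the stretch of the path in which the bonds change. Judged by how far the bond changes have come, the transition state is central. What of the two bonds to H3 there? The bond orders say that at the transition state, H3-C3 and H3-C9 are about equally far along. As for the shape of the whole event, along the path the bonds change in one stage.

How high is that top? The path's own level yields a barrier in electronic energy above the minimum at the reactant end of the path at B3LYP-D3(BJ)/def2-SVP in the gas phase that comes to 31.4 kcal/mol. A sceptic asks for a second opinion on the same geometries, and it is a barrier in electronic energy above the minimum at the reactant end of the path at ωB97M-V/def2-TZVP//B3LYP-D3(BJ)/def2-SVP in the gas phase that comes to 35.8 kcal/mol.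

What remains is the product side, and again the hydrogen and its two carbons are what to watch. Close to the end of the stretch, at 94% of the stretch of the path in which the bonds change the electronic energy at B3LYP-D3(BJ)/def2-SVP in the gas phase is 13.4 kcal/mol above the minimum at the reactant end of the path, with H3-C9 at 1.11 Å (bond order 0.88), H3-C3 at 2.01 Å (0.06).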